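Read from the drawing, the reactant is a pyrrole with a substituent on every ring carbon but one, and the step is `C[c:4]1[c:7](O)[cH:9][nH][c:5]1N>>C[C:4]1=[C:7](O)[CH:9]2N[C:5]12N`: a methyl group sits on C4, a hydroxyl group on C7 and an amino group on C5, while C9 carries a hydrogen and stands next to the ring nitrogen, which bears a hydrogen of its own. A class here gathers steps in which the same bonds change; in this step a carbon-carbon bond forms, an aromatic carbon-carbon bond becomes a double bond, two aromatic carbon-carbon bonds become single bonds and two aromatic carbon-nitrogen bonds become single bonds; its fellow members are steps that start from one molecule, from two public data sets, recomputed here. The class takes in which changing bonds share an atom and leaves out all else in a structure; in size the members go up to 9 non-hydrogen atoms. In the five-membered ring of the reactant, the nitrogen joins C5 to C9, so these two carbons lie on either side of it, and C4 and C7 complete the ring on the other side. Drawn with localised double bonds, the ring has one between C4 and C5 and one between C7 and C9. C5-C9 forms as a new bond across the ring. C7-C9 drops to a single bond, C5-C4 drops to a single bond, and C7-C4 rises to a double bond, which places the hydroxyl group on an alkene carbon. The product is bicyclic: a three-membered ring of C5, C9 and the nitrogen shares the new bond with a four-membered carbocycle of C4, C5, C9 and C7. C5 now bears the amino group, the nitrogen, C4 and C9; C9 bears its hydrogen, the nitrogen, C7 and C5. Both barriers are electronic energies in the gas phase, counted from the minimum at the reactant end of the path, on geometries from B3LYP-D3(BJ)/def2-SVP. At B3LYP-D3(BJ)/def2-SVP this step's barrier is 86.7 kcal/mol, at ωB97M-V/def2-TZVP 84.2 kcal/mol: a move by -2.5 kcal/mol. Of its class 60 steps are computed alike: for them that move has a median of -2.7 kcal/mol, and eight of ten lie between -3.5 kcal/mol and -1.8 kcal/mol: this step lies inside that span. Take the barrier at B3LYP-D3(BJ)/def2-SVP of a next step computed alike and add the median of its class; the barrier at ωB97M-V/def2-TZVP should lie within 0.9 kcal/mol of that: the sum lay that near in eight of ten or more of the steps counted. This step's own barriers, 86.7 kcal/mol at B3LYP-D3(BJ)/def2-SVP and 84.2 kcal/mol at ωB97M-V/def2-TZVP, differ by 2.5 kcal/mol; with the median added the sum reads 84.0 kcal/mol and misses by 0.2 kcal/mol: within the allowance. This step belongs to the 60 steps counted.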